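`COC(=O)[N-:9][N+:6](C)=[CH2:8].C[CH:3]=[CH2:7]>>COC(=O)[N:9]1[N:6](C)[CH2:8][CH2:7][C@H:3]1C`

`COC(=O)[N-:9][N+:6](C)=[CH2:8].CO[CH:3]=[CH2:7]>>COC(=O)[N:9]1[N:6](C)[CH2:8][CH2:7][C@@H:3]1OC`

One class holds both reactions shown: taken from left to right as drawn, either one is a 1,3-dipolar cycloaddition of an azomethine imine to an alkene.

The methyl member and the methoxy member differ in one group, the substituent on C3 of the alkene: a methyl group in the methyl member, and a methoxy group, bound through its oxygen, in the methoxy member. The left-hand side of each reaction holds two separate molecules. One is the same azomethine imine in both members: C8 is a methylene end doubly bonded to N6, N6 bears a methyl group and a formal positive charge, and N9, bonded to N6, bears an ester group and a formal negative charge. The other is the alkene, with a double bond between C3 and its methylene end C7. The right-hand side of each reaction is one neutral molecule with a five-membered ring of N9, N6, C8, C7 and C3. Two bonds are new there: C8-C7 and N9-C3. C8-N6 drops to a single bond, C7-C3 drops to a single bond, and the formal charges on N6 and N9 are gone. The changed group stands on C3 on both sides: on an alkene carbon on the left, and on the ring carbon bonded to N9 and C7 on the right. It therefore sits on an atom whose bonds change.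

Lower means further towards the negative; at 1.0 kcal/mol or less apart, two reaction energies are too close to call; a reaction energy is, for both members, the difference between the separate, relaxed molecules of the two sides, left-hand side subtracted from right-hand side; neither the level nor the medium changes: each number is a reaction energy at B3LYP-D3(BJ)/def2-SVP in the gas phase; the same structures, optimised at B3LYP-D3(BJ)/def2-SVP, are used for both kinds of energy, and the harmonic frequencies come from that level; free energy is meant at 298.15 K, with each molecule as an ideal gas at 1 atm; where two molecules become one, the free motion of two is traded for vibration in one, and the entropy so lost puts the reaction energy in free energy above the electronic one. The methyl member's reaction energy in electronic energy amounts to -50.9 kcal/mol, the methoxy member's to -51.8 kcal/mol; neither is named as the lower, since 0.9 kcal/mol is too close to call. In free energy the methyl member shows a reaction energy of -32.6 kcal/mol, the methoxy member one of -34.3 kcal/mol, so that the methoxy member lies 1.7 kcal/mol lower. Run the methoxy member's reaction forwards and the methyl member's backwards, on paper: the energy of that exchange is the methoxy member's reaction energy less the methyl member's. The methyl member's reaction energy shifts by +18.3 kcal/mol between electronic energy and free energy; the methoxy member's shifts by +17.5 kcal/mol; with its sign, the difference is -0.9 kcal/mol before and -1.7 kcal/mol after the change, 0.8 kcal/mol apart. For 113 counted pairs from 146 reactions of the class, this change of the kind of energy shifts a reaction energy by 18.5 kcal/mol and the difference within a pair by 0.6 kcal/mol, median sizes; in eight pairs out of ten the difference changes by at most 1.0 kcal/mol; 82 pairs can be ranked in electronic energy, and in free energy the ranking is unchanged in 72, reversed in none and lost, as too close, in 10; this pair is one of the pairs counted for the class. Given a further pair from this class, no correction is applied: the difference in electronic energy is taken over in free energy, and eight times out of ten that misses by 1.0 kcal/mol or less; in 72 of the 82 ranked pairs the lower member stays the same; for a single reaction energy the median shift is 18.5 kcal/mol: at least twice a difference's 0.6 kcal/mol; agreement between the two settings is counted; the accuracy of the harmonic treatment is a separate matter. For this pair the rule is off by 0.8 kcal/mol, a miss within the 1.0 kcal/mol that covers eight pairs in ten; no ranking can be given in electronic energy; in free energy the methoxy member is the lower.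

How often such an estimate holds was counted on some computed cases of the class; for further cases it may hold less often.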